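In `CC[C:6]#[N+:4][CH2-:8]` the two reacting ends are easy to tell apart: C8 is a bare methylene carbon bound to N4, and C6 carries an ethyl group. N4 bears the formal positive charge and C8 the formal negative charge. In `COC(OC)[C:1]#[C:5]C` the triple bond C1-C5 has a dimethoxymethyl group on C1 and a methyl group on C5. Neither starting molecule holds a ring. Each product as drawn holds one five-membered ring with a single nitrogen atom.

The alkyne can meet its partner in two orientations, and these give the two paths. Path 2 is drawn as `CC[C:6]#[N+:4][CH2-:8].COC(OC)[C:1]#[C:5]C>>CC[C:6]1=[N:4][CH2:8][C:5](C)=[C:1]1C(OC)OC`: the new bonds are C6-C1 and C8-C5, and the product `CC[C:6]1=[N:4][CH2:8][C:5](C)=[C:1]1C(OC)OC` has the dimethoxymethyl group on the ring carbon next to C6. Path 1 is drawn as `CC[C:6]#[N+:4][CH2-:8].COC(OC)[C:1]#[C:5]C>>CC[C:6]1=[N:4][CH2:8][C:1](C(OC)OC)=[C:5]1C`: the new bonds are C6-C5 and C8-C1, and the product `CC[C:6]1=[N:4][CH2:8][C:1](C(OC)OC)=[C:5]1C` has the methyl group on the ring carbon next to C6. Each path makes two new bonds, and the paths differ in the pairing alone.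

From the structures the forecaster reasoned that the alkyne would be nearly unpolarized. It reasoned that the electronic effects of the methyl group and the dimethoxymethyl group would partly cancel. The forecaster judged that the size of the groups would have to decide. On path 2 the ethyl-bearing C6 would approach the carbon with the dimethoxymethyl group, and the forecaster expected repulsion between these two large groups. Path 1 would match large with small at each forming bond. The forecaster expected that path 1 would have the lower barrier.

What follows is electronic energy at ωB97M-V/def2-TZVP on geometries from B3LYP-D3(BJ)/def2-SVP in the gas phase wherever nothing else is named, with each barrier counted from the separated molecules. On the two barriers, the blind forecast that path 1 would have the lower barrier does not hold: the barrier in electronic energy above the separated molecules at ωB97M-V/def2-TZVP//B3LYP-D3(BJ)/def2-SVP in the gas phase on path 1, 5.7 kcal/mol, and that on path 2, 5.1 kcal/mol, are about the same.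

The geometries of the two saddle points come next. By bond order is meant the Wiberg bond order in the IAO basis, at B3LYP-D3(BJ)/def2-SVP. Taking path 2 to its saddle point, C6-C1 at the transition state of path 2, 2.44 Å, is shorter than C8-C5, 2.57 Å. Bond order tells how far each new bond has come: C6-C1 stands at 18% of its change in bond order at the transition state of path 2, and C8-C5 stands at 18% of its change in bond order. In the calculation, at the transition state of path 2, C8-C5 and C6-C1 are about equally far along.

Path 1 reaches its saddle point with 2.48 Å for C6-C5 and 2.51 Å for C8-C1 at the transition state of path 1. On the same measure, C6-C5 stands at 18% of its change in bond order, and C8-C1 stands at 18% of its change in bond order. For this path too, at the transition state of path 1, C8-C1 and C6-C5 are about equally far along. Setting the two saddle points side by side, the transition state is early in both paths.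

The gap between the barriers is the next question. The barrier in electronic energy above the separated molecules at ωB97M-V/def2-TZVP//B3LYP-D3(BJ)/def2-SVP in the gas phase of path 2 and that of path 1 lie 0.6 kcal/mol apart, which counts as about the same. On this gap, path 2 and path 1 lie too close to name a winner. The two products can be set side by side as well: the reaction energy in electronic energy between the separate, relaxed molecules of the two sides at ωB97M-V/def2-TZVP//B3LYP-D3(BJ)/def2-SVP in the gas phase on path 1, -99.3 kcal/mol, and that on path 2, -99.7 kcal/mol, are about the same. The barriers can also be read on the level of the geometries, where the barrier in electronic energy above the separated molecules at B3LYP-D3(BJ)/def2-SVP in the gas phase on path 1, 2.9 kcal/mol, is higher than that on path 2, 1.7 kcal/mol.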